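The reactant end of the path holds two separate molecules, `O=[C:6]=[C:4](F)F` and `CCOC[C:8]#[CH:9]`, and the product as drawn is `CCOC[C:8]1=[CH:9][C:6](=O)[C:4]1(F)F`. As drawn, from left to right, this step is a [2+2] cycloaddition of a ketene with an alkyne to a cyclobutenone. In the ketene, C6 carries the oxygen and C4 carries both fluorine atoms, and the two carbons are joined by a double bond. In the alkyne, C8 and C9 are joined by a triple bond; C8 bears the ethoxymethyl group and C9 bears the terminal hydrogen. At this end C4 and C8 share no bond, and C6 and C9 share none.

The product holds a four-membered ring. Read around, that ring runs through C4, C6, C9 and C8. Two bonds form, C4-C8 and C6-C9, so the carbon with the two fluorine atoms ends up on the carbon with the ethoxymethyl group, and the carbon with the oxygen ends up on the terminal carbon. C4-C6 drops to a single bond, and C8 and C9 stand joined by a double bond in the product. Two matters stay open from the structures alone: where the highest point of the path lies, and how the two new bonds divide the change between them. The discussion stays with what one computed path can show.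

Here the level is B3LYP-D3(BJ)/def2-SVP in the gas phase, energies are told in electronic energy and a barrier is measured from the complex of the two partners, save where something else is named. The bond orders are of Wiberg's kind, in the IAO basis. The pairs to watch are C4 with C8 and C6 with C9. At 1% of the stretch of the path in which the bonds change, the electronic energy at B3LYP-D3(BJ)/def2-SVP in the gas phase is 3.8 kcal/mol above the complex of the two partners, with C4-C8 at 2.99 Å (bond order 0.01), C6-C9 at 2.42 Å (0.10).

Where does the transition state lie? The transition state is reached at 18% of the stretch of the path in which the bonds change. Judged by how far the bond changes have come at the transition state, 21% on average (under 40% early, over 60% late), the transition state is early; the per cent of the stretch says where it lies on the way, which is another measure. The climb to that saddle point comes out as a barrier of 6.7 kcal/mol at B3LYP-D3(BJ)/def2-SVP in the gas phase, in electronic energy, above the complex of the two partners. Beside it stands a barrier of 9.5 kcal/mol at ωB97M-V/def2-TZVP//B3LYP-D3(BJ)/def2-SVP in the gas phase, in electronic energy, above the complex of the two partners.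

Now the two new bonds, C4-C8 and C6-C9: do they change together or one after the other? Along the path C4-C8 lags behind C6-C9. Which of them is further along at the saddle point? At the transition state, C6-C9 is further along than C4-C8. C6-C9 has made half of its change by 23% of the stretch of the path in which the bonds change, and C4-C8 has made half of its change by 64% of that stretch. The path runs in two stages through a single transition state, with no minimum between them.

The bond to look at next is C4-C8. At 76% of the stretch of the path in which the bonds change, the electronic energy at B3LYP-D3(BJ)/def2-SVP in the gas phase is 14.3 kcal/mol below the complex of the two partners, with C4-C8 at 2.05 Å (bond order 0.63), C6-C9 at 1.51 Å (0.94). The point at 76% of that stretch is not the path's end: its energy stands 53.6 kcal/mol above the minimum at the product end of the path. The calculation gives a reaction energy of -67.9 kcal/mol at B3LYP-D3(BJ)/def2-SVP in the gas phase, in electronic energy, between the minima at the two ends of the path.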